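`CC(=O)N[CH2:3][CH2:8][Se@@:9](C)=[O:2]`

H3-O2 has to form, and H3-C3 and C8-Se9 have to break, in this reaction: `CC(=O)N[CH2:3][CH2:8][Se@@:9](C)=[O:2]>>CC(=O)N[CH:3]=[CH2:8].C[Se:9][OH:2]`. The step drawn here, read from left to right, is a selenoxide syn elimination.

The reactant, `CC(=O)N[CH2:3][CH2:8][Se@@:9](C)=[O:2]`, is a selenoxide with two different carbon groups on selenium. Se9 bears a methyl group, O2 through a double bond as drawn, and C8, and the structure specifies the configuration at Se9. C8 is a methylene carbon joined to Se9 and to C3. C3 is a second methylene carbon, joined to C8 and to the nitrogen of an acetamide group, and H3 is one of its two hydrogens. The nitrogen keeps its own hydrogen and its acetyl group throughout the step, and neither the methyl group on selenium nor the carbonyl group of the amide takes part in any bond change.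

Reading along the reactant, the atoms run H3, C3, C8, Se9, O2. Two bonds break in this step: H3-C3 is lost from the carbon next to nitrogen, and C8-Se9 is lost from the carbon next to selenium. One bond forms, H3-O2, between the two ends of that run of atoms. C3-C8 rises to a double bond.

One molecule becomes two. The first product, `[CH2:8]=[CH:3]NC(C)=O`, is N-vinylacetamide, with its new carbon-carbon double bond carrying the amide nitrogen on C3 and two hydrogens on C8. The second, `C[Se:9][OH:2]`, is methaneselenenic acid, in which O2 now bears the former H3 and a single bond to Se9.

The geometries come from B3LYP-D3(BJ)/def2-SVP; the barriers, electronic energies in the gas phase, count from the reactant at its lowest located minimum. At B3LYP-D3(BJ)/def2-SVP this step's barrier is 22.0 kcal/mol, at B3LYP-D3(BJ)/def2-TZVP 24.5 kcal/mol: a move by +2.5 kcal/mol. Its class, 57 steps computed alike, has a median of +2.6 kcal/mol for that change, with eight of ten from +1.7 kcal/mol to +3.2 kcal/mol: this step lies inside that span. In eight of ten or more of these steps the class's median, added to the barrier at B3LYP-D3(BJ)/def2-SVP, gave the barrier at B3LYP-D3(BJ)/def2-TZVP to within 0.9 kcal/mol: on a next step of the class computed alike allow for that much. This step's own sum, 24.6 kcal/mol, misses its barrier at B3LYP-D3(BJ)/def2-TZVP by 0.1 kcal/mol: within the allowance; taken as it is, the barrier at B3LYP-D3(BJ)/def2-SVP misses that at B3LYP-D3(BJ)/def2-TZVP by 2.5 kcal/mol; this step is itself among the 57 steps counted.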